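Take the bonds that have to be made and broken in `CC(C)(C)[S@@:7](=[O:5])[S:3][CH2:8]c1cccnc1>>CC(C)(C)[S:7][OH:5].c1cncc([CH:8]=[S:3])c1`: H8-O5 forms, H8-C8 breaks and S3-S7 breaks. Now look at the atoms around them. S7 carries the tert-butyl group and O5, S3 bridges S7 and C8, and C8 carries H8 and the pyridine ring. Beside those three bonds, C8-S3 rises to a double bond and S7-O5 drops to a single bond. What comes out? You get `CC(C)(C)[S:7][OH:5]`, where O5 carries the former H8, and `[S:3]=[CH:8]c1cccnc1`, where C8 and S3 share the double bond. At the transition state the reacting atoms form a ring of five atoms: H8, O5, S7, S3 and C8.

As drawn, from left to right, this step is a syn elimination of a thiosulfinate over five centres, giving a thiocarbonyl compound and a sulfenic acid.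

So how high is the saddle point that carries all these changes? Does the number stay put when you change the kind of energy? And from which point do you count it? Let us fix the convention first: energies are given in electronic energy at ωB97M-V/def2-TZVP//B3LYP-D3(BJ)/def2-SVP in the gas phase and a barrier is counted from the reactant at its lowest located minimum, unless something else is named.

Start with the bare electronic value. The calculation gives this saddle point a 24.6 kcal/mol barrier above the reactant at its lowest located minimum, in electronic energy at ωB97M-V/def2-TZVP//B3LYP-D3(BJ)/def2-SVP in the gas phase. Now go through the kinds of energy one at a time. Zero-point energy comes next, and with it you have a 21.2 kcal/mol barrier above the reactant at its lowest located minimum, in electronic energy with zero-point energy at ωB97M-V/def2-TZVP//B3LYP-D3(BJ)/def2-SVP in the gas phase. Enthalpy is the next kind, and here the climb comes out as a 20.9 kcal/mol barrier above the reactant at its lowest located minimum, in enthalpy at ωB97M-V/def2-TZVP//B3LYP-D3(BJ)/def2-SVP in the gas phase. You can also state such a change as a shift. The barrier, counted from the reactant at its lowest located minimum, falls by 3.7 kcal/mol when enthalpy takes the place of electronic energy at B3LYP-D3(BJ)/def2-SVP in the gas phase.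

What about free energy? The harmonic treatment gives a 21.6 kcal/mol barrier above the reactant at its lowest located minimum, in free energy (harmonic, 1 atm) at ωB97M-V/def2-TZVP//B3LYP-D3(BJ)/def2-SVP in the gas phase. Treat the low modes after Grimme and you arrive at a 21.5 kcal/mol barrier above the reactant at its lowest located minimum, in free energy (low modes after Grimme, 1 atm) at ωB97M-V/def2-TZVP//B3LYP-D3(BJ)/def2-SVP in the gas phase.

A standard state is the reference at which a free energy is quoted, and for a dissolved species that reference is a fixed concentration of the species. On that footing the harmonic treatment gives a 21.6 kcal/mol barrier above the reactant at its lowest located minimum, in free energy (harmonic, 1 M) at ωB97M-V/def2-TZVP//B3LYP-D3(BJ)/def2-SVP in the gas phase. The Grimme treatment gives a 21.5 kcal/mol barrier above the reactant at its lowest located minimum, in free energy (low modes after Grimme, 1 M) at ωB97M-V/def2-TZVP//B3LYP-D3(BJ)/def2-SVP in the gas phase.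

Where does the count begin? Here one molecule enters, so there are no two partners to separate. Up to now the zero has been the reactant at its lowest located minimum. The minimum at the reactant end of the path is a starting point of its own, and from there you have a 24.6 kcal/mol barrier above the minimum at the reactant end of the path, in electronic energy at ωB97M-V/def2-TZVP//B3LYP-D3(BJ)/def2-SVP in the gas phase.

And where does the step lead? The path closes with a 15.2 kcal/mol reaction energy between the minima at the two ends of the path, in electronic energy at ωB97M-V/def2-TZVP//B3LYP-D3(BJ)/def2-SVP in the gas phase. Beside it stands a 5.6 kcal/mol reaction energy between the minima at the two ends of the path, in electronic energy at B3LYP-D3(BJ)/def2-SVP in the gas phase.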